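Let us put the step on the board and read it slowly: `C[CH:1](C)[CH:3]=[O:5].[H]/[N:6]=[CH:2]/C>>C[CH:2]1[O:5][CH2:3][C:1](C)(C)[NH:6]1`. C1 carries two methyl groups and H1, and it stands next to the aldehyde carbon C3, which is double-bonded to O5. On the other molecule, C2 carries a methyl group and a hydrogen and is double-bonded to N6, which carries a hydrogen of its own.

Now we read across the arrow. C1-H1 breaks, and C3-H1 forms. C1-N6 forms, and so does C2-O5. C2-N6 drops to a single bond, and C3-O5 drops to a single bond. The product is a five-membered ring, running through C2, O5, C3, C1 and N6, with the two methyl groups still on C1.

All of this passes through one saddle point, where the reacting atoms form a ring of six atoms. We have that saddle point and the minima on both sides optimised at B3LYP-D3(BJ)/def2-SVP, and every other level is a single point on those geometries. How high is the barrier at the geometry's own level? What do the other two levels give?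

Barriers are counted from the separated molecules; unless something else is named they are given in electronic energy, in the gas phase, at B3LYP-D3(BJ)/def2-SVP. We start from the geometry's own level, with a barrier of 52.6 kcal/mol in electronic energy above the separated molecules at B3LYP-D3(BJ)/def2-SVP in the gas phase. Next on the board stands a barrier of 59.5 kcal/mol in electronic energy above the separated molecules at B3LYP/def2-SVP//B3LYP-D3(BJ)/def2-SVP in the gas phase. Then we change functional and basis set at once, and we write down a barrier of 57.7 kcal/mol in electronic energy above the separated molecules at ωB97M-V/def2-TZVP//B3LYP-D3(BJ)/def2-SVP in the gas phase.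

Now we turn to the shifts, in the same order. At B3LYP-D3(BJ)/def2-SVP, in electronic energy, the D3(BJ) dispersion term lowers the barrier, counted from the separated molecules, by 6.9 kcal/mol. That leaves the last single point on the board. Going from B3LYP-D3(BJ)/def2-SVP to ωB97M-V/def2-TZVP//B3LYP-D3(BJ)/def2-SVP, in electronic energy in the gas phase, raises the barrier, counted from the separated molecules, by 5.1 kcal/mol.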